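Start with the drawing and take this reaction: `O=[C:2]=[C:5](F)F.C1COC(C[C:6]#[CH:3])O1>>O=[C:2]1[C:5](F)(F)[C:6](CC2OCCO2)=[CH:3]1`. You have one partner, `O=[C:2]=[C:5](F)F`, with two fluorines on C5 and the carbonyl carbon C2 bonded to it. It meets one of two alkynes, `[CH:3]#[C:6]CC1OCCO1` or `[CH:3]#[C:6]COC(=O)OC`. What sits on the reacting atoms of the alkyne? In both, C3 carries a hydrogen and C6 carries a methylene. The two alkynes part company only on that methylene: it bears the 1,3-dioxolan-2-yl ring in one member and the methoxycarbonyloxy group in the other. The varied group therefore stands one carbon removed from C6, and C6 is an atom that gains a bond.

Which bonds must form? C5-C6 forms, and C2-C3 forms in the same step, while C5-C2 drops to a single bond and C3-C6 drops to a double bond. The product `O=C1C=C(CC2OCCO2)C1(F)F` holds a four-membered ring.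

So what is open? What does the change on that methylene do to the barrier? What happens at the bond that starts from C6, and at the one that starts from C3? Before any energy, one convention: unless the sentence names something else, read every energy as electronic energy at ωB97M-V/def2-TZVP on geometries from B3LYP-D3(BJ)/def2-SVP in the gas phase and every barrier as measured from the separated molecules. Now the barrier. Passing between the two alkynes, from the methoxycarbonyloxy member to the 1,3-dioxolan-2-yl member the barrier in electronic energy above the separated molecules at ωB97M-V/def2-TZVP//B3LYP-D3(BJ)/def2-SVP in the gas phase goes down by 4.7 kcal/mol, from 8.4 kcal/mol to 3.7 kcal/mol.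

Now go to the saddle point of each member. C6 carries the methylene with the varied group, and C5-C6 is the new bond at that atom. How long is it there? The calculation has a C5-C6 distance of 2.84 Å at the transition state of the 1,3-dioxolan-2-yl member, set beside a C5-C6 distance of 2.81 Å at the transition state of the methoxycarbonyloxy member.

Next take the new bond at the other end of the alkyne, between C3 and the carbonyl carbon. What do you find for C2-C3? C2-C3 at the transition state of the 1,3-dioxolan-2-yl member, 1.98 Å, is longer than that bond at the transition state of the methoxycarbonyloxy member, 1.93 Å.

How far has each new bond come? You need a scale for that: bond orders are Wiberg bond orders in the IAO basis, at B3LYP-D3(BJ)/def2-SVP. Which bond is further along in each member? At the transition state of the methoxycarbonyloxy member, C2-C3 is further along than C5-C6. Turn to the other alkyne: at the transition state of the 1,3-dioxolan-2-yl member, C2-C3 is further along than C5-C6. And how do the two compare in the shares of change? The two members are about the same in the share of its change in bond order that C5-C6 has made and the share of its change in bond order that C2-C3 has made, all at the transition state.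

Where on the path does the saddle point lie? The transition state is early in both members.

Where does the step end? The reaction energy in electronic energy between the separate, relaxed molecules of the two sides at ωB97M-V/def2-TZVP//B3LYP-D3(BJ)/def2-SVP in the gas phase for the methoxycarbonyloxy member, -74.8 kcal/mol, and that for the 1,3-dioxolan-2-yl member, -75.1 kcal/mol, are about the same.

One more look at the barriers, this time with the energies taken from the method that gave the geometries. What do you see for the pair? The barrier in electronic energy above the separated molecules at B3LYP-D3(BJ)/def2-SVP in the gas phase for the 1,3-dioxolan-2-yl member, -2.2 kcal/mol, is lower than that for the methoxycarbonyloxy member, 2.6 kcal/mol.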